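How do the bonds change in `COC(=O)[C:8](/[CH:9]=[CH:5]/c1cccc(C#N)c1)=[N+:3]=[N-:7]>>COC(=O)[C:8]1=[CH:9][C@H:5](c2cccc(C#N)c2)[N:7]=[N:3]1`, and how high is the barrier to that change?

Start with the bond that has to be made: C5-N7 forms. C5 is the alkene carbon that carries the aryl ring with the cyano group, and N7 is the terminal nitrogen of the diazo group, drawn with the formal negative charge. Now walk along the chain that joins those two atoms. C5-C9 is the alkene bond of the reactant, and it drops to a single bond. C9-C8 is the single bond from the alkene to the diazo carbon, and it rises to a double bond. The carbon-nitrogen bond at the diazo carbon is drawn double in the reactant and single in the product. N3-N7 is drawn as a double bond in both structures. N3, the inner nitrogen, stays attached to C8 and to N7, so the chain C8, C9, C5, N7, N3 closes on itself. The ring of the product has five atoms, three carbons and two nitrogens. On the drawing this is a shift of electron pairs around the chain, and the formal charges on N3 and N7 are gone in the product. C5 ends up with four single bonds, to hydrogen, to the aryl ring, to C9 and to N7, so it is a stereocentre in the product. C8 keeps the ester group, and the aryl ring keeps its cyano group; neither group is drawn with any change. No atom leaves, so product and reactant are isomers.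

How high is the barrier to this closure? Each number in a solvent rests on single points at the gas-phase geometries, in electronic energy at B3LYP-D3(BJ)/def2-SVP, and is set against the gas phase; the barrier is counted from the minimum at the reactant end of the path; up to 0.5 kcal/mol counts as about the same. For this step the calculation gives a barrier of 28.2 kcal/mol in the gas phase. Acetonitrile lowers the barrier by 0.8 kcal/mol in the conductor-like model and lowers it by 1.4 kcal/mol in SMD. Toluene lowers the barrier by 0.4 kcal/mol in the conductor-like model and lowers it by 0.7 kcal/mol in SMD: the first counts as about the same as in the gas phase. In the conductor-like model the barrier comes out about the same in acetonitrile and in toluene: 0.4 kcal/mol apart. By charge is meant the IAO charge. The labelled atoms are the diazo carbon C8, the diazo nitrogens N3 and N7, and the alkene carbons C9 and C5; at them C5-N7 forms, C5-C9 drops to a single bond, C9-C8 rises to a double bond, and N3-N7 stands as a double bond in both structures as drawn. At the transition state the labelled atoms bear 0.30 e less charge, signs aside, than at the reactant end of the path. Of every 100 steps computed alike whose labelled atoms bear over 0.10 e less charge, signs aside, at the transition state, acetonitrile in the conductor-like model lowers the barrier in 31, leaves it about the same in 37 and raises it in 32: this step is one of the 31 with the lower barrier; in SMD acetonitrile lowers this step's barrier.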